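`Fc1ccc([C:6]#[N+:9][CH2-:3])cc1.C[C:8]#[C:4]C(F)(F)F`

The job here is to make two bonds, C6-C4 and C3-C8, out of one molecule of each partner: `Fc1ccc([C:6]#[N+:9][CH2-:3])cc1.C[C:8]#[C:4]C(F)(F)F>>C[C:8]1=[C:4](C(F)(F)F)[C:6](c2ccc(F)cc2)=[N:9][CH2:3]1`. As drawn, from left to right, this step is a 1,3-dipolar cycloaddition of a nitrile ylide to an alkyne.

Read the left partner `[CH2-:3][N+:9]#[C:6]c1ccc(F)cc1` from the aryl end. A fluorinated benzene ring is bonded to C6, C6 is triply bonded to N9, which carries the plus charge, and N9 is bonded to C3, a methylene end with the minus charge. So the chain C6, N9, C3 has a carbon at each end, and these two carbons are the ones that have to take on new partners. The right partner `C[C:8]#[C:4]C(F)(F)F` is the alkyne: C8 bears a methyl group, C4 bears a trifluoromethyl group, and C4-C8 is the triple bond between them.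

The product `C[C:8]1=[C:4](C(F)(F)F)[C:6](c2ccc(F)cc2)=[N:9][CH2:3]1` holds a five-membered ring. Going round it, the atoms are C3, C8, C4, C6 and N9, and both C4-C8 and C6-N9 are drawn there as double bonds. The drawing pairs the carbon with the trifluoromethyl group with the carbon with the aryl ring, and the carbon with the methyl group with the methylene end.

The height of the way across has to come from a calculation. For the numbers below, unless something else is named, barriers are counted from the complex of the two partners and given in electronic energy, in the gas phase, at B3LYP-D3(BJ)/def2-SVP. By bond order is meant the Wiberg bond order in the IAO basis.

The two distances to watch are C6-C4 and C3-C8. Once 2% of the stretch of the path in which the bonds change lies behind, the electronic energy at B3LYP-D3(BJ)/def2-SVP in the gas phase has come to 3.6 kcal/mol above the complex of the two partners; C6-C4 measures 2.71 Å (bond order 0.06), C3-C8 measures 2.90 Å (0.06).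

C3 and C6 are the atoms on the nitrile ylide side, C8 and C4 the atoms on the alkyne side.

Where does the transition state lie? The transition state lies at 28% of the stretch of the path in which the bonds change.

How high is that point? The calculation gives a 6.2 kcal/mol barrier above the complex of the two partners, in electronic energy at B3LYP-D3(BJ)/def2-SVP in the gas phase. Beside it stands a 7.5 kcal/mol barrier above the complex of the two partners, in electronic energy at ωB97M-V/def2-TZVP//B3LYP-D3(BJ)/def2-SVP in the gas phase.

By bond order, how far have the two forming bonds come there? The two forming bonds have made 18% of their change in bond order at the transition state, on average: by that measure (under 40% early, over 60% late) it is early; where it lies on the way, in per cent of the stretch, is another measure. Along the path the bonds change in one stage.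

The same two pairs of atoms come back at the other end of the stretch: C6 with C4, C3 with C8. Once 98% of the stretch of the path in which the bonds change lies behind, the electronic energy at B3LYP-D3(BJ)/def2-SVP in the gas phase has come to 63.3 kcal/mol below the complex of the two partners; C6-C4 measures 1.67 Å (bond order 0.97), C3-C8 measures 1.52 Å (1.00).

From the point at 98% of that stretch the energy has 25.2 kcal/mol yet to fall to the minimum at the product end of the path. The computed step has a -88.5 kcal/mol reaction energy between the minima at the two ends of the path, in electronic energy at B3LYP-D3(BJ)/def2-SVP in the gas phase.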